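`C[C:7]#[N+:9][O-:3].COB(OC)[C:1]#[CH:2]>>COB(OC)[c:1]1[c:7](C)[n:9][o:3][cH:2]1`

`FC(F)(F)[C:7]#[N+:9][O-:3].COB(OC)[C:1]#[CH:2]>>COB(OC)[c:1]1[c:7](C(F)(F)F)[n:9][o:3][cH:2]1`

The two reactions shown share their class: either one, taken from left to right as drawn, is a 1,3-dipolar cycloaddition of a nitrile oxide to an alkyne.

One group separates the two reactions: the methyl member has a methyl group on C7, and the trifluoromethyl member has a trifluoromethyl group on that same carbon. On the left-hand side of each stand two separate molecules. One is the nitrile oxide, a chain running from C7 through a triple bond to N9 and on to O3, with a formal plus charge on N9 and a formal minus charge on O3. The other is the alkyne, with C1 triple-bonded to C2; C1 carries boron with its two methoxy groups, and C2 carries hydrogen. On the right-hand side of each stands one molecule, a five-membered ring of C1, C7, N9, O3 and C2. The right-hand side has two bonds that the left-hand side lacks: C7-C1 and O3-C2. Every pair of atoms bonded on the left stays bonded on the right. What is gone is the two triple bonds, C7-N9 and C1-C2, which the ring has as double bonds, and the two formal charges. The changed group sits directly on C7, an atom whose bonds change, on both sides: on the nitrile oxide carbon at the left, and on the ring carbon bonded to C1 and N9 at the right.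

Gas phase and electronic energy are common to the four reaction energies; a difference of 1.0 kcal/mol or less is too close to call; above that, the lower reaction energy is the more negative or less positive one; at neither level is a structure relaxed again: reactants and products stand as optimised at B3LYP-D3(BJ)/def2-SVP; for both members the reaction energy is taken between the separate, relaxed molecules of the two sides, right-hand side less left-hand side.

At M06-2X/def2-TZVP the reaction energy of the methyl member is -76.9 kcal/mol and that of the trifluoromethyl member -84.4 kcal/mol; the two differ by 7.5 kcal/mol, with the trifluoromethyl member the lower.

At ωB97M-V/def2-TZVP, -80.8 kcal/mol is computed as the reaction energy of the methyl member, -87.2 kcal/mol as that of the trifluoromethyl member: a difference of 6.4 kcal/mol, and the trifluoromethyl member lies lower.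

Subtracting the methyl member's reaction energy from the trifluoromethyl member's gives the energy of a formal exchange: the trifluoromethyl member's reaction forwards, the methyl member's backwards.

The shifts from M06-2X/def2-TZVP to ωB97M-V/def2-TZVP are -3.9 kcal/mol (the methyl member) and -2.8 kcal/mol (the trifluoromethyl member); the difference between the two changes by 1.1 kcal/mol, from -7.5 kcal/mol to -6.4 kcal/mol.

The count for this class covers 245 pairs built from 172 reactions: this change of level shifts a reaction energy by 4.9 kcal/mol and the difference within a pair by 0.2 kcal/mol, median sizes; in eight pairs out of ten the difference changes by at most 0.6 kcal/mol; a lower member is named at M06-2X/def2-TZVP in 154 pairs; at ωB97M-V/def2-TZVP that member stays lower in 141, gives way in none, and the call is too close in 13; this pair is one of the pairs counted for the class.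

For one more pair from the class, the difference at M06-2X/def2-TZVP serves as the estimate at ωB97M-V/def2-TZVP, to within 0.6 kcal/mol eight times out of ten; the ranking is kept in 141 of 154 ranked pairs; a difference changes by 0.2 kcal/mol in the median, a reaction energy on its own shifts by 4.9 kcal/mol: at least twice as much; the counts compare one setting with the other and give no verdict on either level.

This pair's own difference changes by 1.1 kcal/mol between the two settings, outside the rule's 0.6 kcal/mol; at M06-2X/def2-TZVP as at ωB97M-V/def2-TZVP, the lower reaction energy belongs to the trifluoromethyl member.

How often such an estimate holds was counted on some computed cases of the class; for further cases it may hold less often.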